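`C[B:8](C)[O:4][C:9](C(F)(F)F)=[CH2:7].[CH2:5]=[O:2]>>C[B:8](C)[O:2][CH2:5][CH2:7][C:9](C(F)(F)F)=[O:4]`

`C[B:8](C)[O:4][C:9](c1ccc(Br)cc1)=[CH2:7].[CH2:5]=[O:2]>>C[B:8](C)[O:2][CH2:5][CH2:7][C:9](c1ccc(Br)cc1)=[O:4]`

The two reactions shown share their class: either one, taken from left to right as drawn, is an aldol addition of a boron enolate to an aldehyde over a ring of six in which boron passes from the enolate's oxygen to the aldehyde's.

Both reactions have on the left-hand side formaldehyde, with C5 doubly bonded to O2, and a boron enolate in which C7, a methylene end, is doubly bonded to C9, C9 is singly bonded to O4, and O4 is bonded to B8, a boron atom carrying two methyl groups. The right-hand side of each is a single molecule, a ketone: O4 is doubly bonded to C9, and a chain runs from C9 through C7 and C5 to O2, which carries B8. The right-hand side has two bonds that the left-hand side has not, C7-C5 and B8-O2, and O4-B8 is gone. C9-O4 rises to a double bond, C7-C9 drops to a single bond, and O2-C5 drops to a single bond. These changes are common to the trifluoromethyl member and the 4-bromophenyl member. The one group changed from one member to the other is the group on C9: a trifluoromethyl group in the trifluoromethyl member, a 4-bromophenyl group in the 4-bromophenyl member. On the left-hand side it sits on C9 as a carbon of the enolate double bond, and on the right-hand side on C9 as the carbonyl carbon. It is attached directly, on both sides, to an atom whose bonds change. In the 4-bromophenyl member the bromine stands on the ring carbon para to the one bonded to C9.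

The level B3LYP-D3(BJ)/def2-SVP and electronic energy are common to the four reaction energies; a reaction energy is, for both members, the difference between the separate, relaxed molecules of the two sides, left-hand side subtracted from right-hand side; structures are not part of the comparison: reactants and products are the gas-phase ones in both media; reaction energies are ranked with their signs, the more negative being the lower, and not ranked at 1.0 kcal/mol or less apart.

The trifluoromethyl member's reaction energy in the gas phase amounts to -31.8 kcal/mol, the 4-bromophenyl member's to -37.0 kcal/mol: a difference of 5.2 kcal/mol, and the 4-bromophenyl member lies lower.

In a conductor-like polarizable continuum model of toluene the reaction energy of the trifluoromethyl member is -31.3 kcal/mol and that of the 4-bromophenyl member -36.5 kcal/mol; the two differ by 5.2 kcal/mol, with the 4-bromophenyl member the lower.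

On paper, the 4-bromophenyl member's reaction forwards and the trifluoromethyl member's backwards add up to an exchange, whose energy is the 4-bromophenyl member's reaction energy less the trifluoromethyl member's.

As the medium changes, the trifluoromethyl member's reaction energy shifts by +0.5 kcal/mol, the 4-bromophenyl member's by +0.5 kcal/mol; the difference is -5.2 kcal/mol both times: unchanged to the tenth.

From 38 reactions of this class 43 pairs were formed and counted: by size, reaction energies shift by 0.5 kcal/mol in the median and differences change by 0.2 kcal/mol; eight in ten differences change by no more than 0.6 kcal/mol; 29 pairs can be ranked in the gas phase, and in the conductor-like model of toluene the ranking is unchanged in 27, reversed in none and lost, as too close, in 2; the pairs counted for the class include this pair.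

For a pair of the class that was not counted, take the difference as it stands in the gas phase and use that value in the conductor-like model of toluene: eight pairs out of ten stay within 0.6 kcal/mol; the lower member stays the lower in 27 of 29 pairs that can be ranked; one reaction energy alone shifts by 0.5 kcal/mol in the median, at least double the 0.2 kcal/mol of a difference; what is measured is the change of medium, not the error of the continuum model.

The rule holds exactly here: the difference is the same to the tenth at both settings; in the gas phase as in the conductor-like model of toluene, the lower reaction energy belongs to the 4-bromophenyl member.

How often such an estimate holds was counted on some computed cases of the class; for further cases it may hold less often.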